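The forecaster's first thought on seeing the structures, as I retell it: a carbon-oxygen single bond would have to add across a carbon-carbon double bond in one go. Let me set the scene, then follow that reasoning, then check it.

I write the step out: `C[C:1](=O)[OH:5].C[CH:9]=[CH2:6]>>C[C:1](=O)[CH2:6][CH:9](C)[OH:5]`. Partner A is `C[C:1](=O)[OH:5]`, which bears C1 and O5, and partner B is `[CH2:6]=[CH:9]C`, which bears C6 and C9. I read off the drawn structures what must happen. C1-C6 forms. O5-C9 forms. C1-O5 breaks. The hydroxyl group leaves the carbonyl carbon and ends up on the carbon that carries the methyl group. The acetyl unit ends up on the terminal methylene carbon. The reacting atoms are C1, O5, C9 and C6, and they close a ring of four atoms at the saddle point. That is all I can take from the drawing.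

Now the forecast. The forecaster reasoned that a four-centre transfer of this kind would lack a good cyclic overlap. It reasoned that the cost of breaking the strong carbon-oxygen bond would be paid before the new carbon-carbon bond gave much back. The barrier was therefore expected to be very high. The forecaster thought the substituents would help somewhat. The methyl group on C9 should steady positive character growing there as the oxygen arrives. The carbonyl oxygen should make C1 somewhat electrophilic toward C6. The forecaster judged that this polar help would take something off the barrier but would leave it very high.

On the position of the saddle point, the forecaster argued from the bond balance. One pi bond and one carbon-oxygen sigma bond would be traded for a carbon-carbon sigma bond and a new carbon-oxygen sigma bond. The forecaster concluded that the driving force would be mild and that the transition state should lie in the middle of the path. From that it expected the new carbon-carbon contact to be still clearly stretched. It expected the old carbon-oxygen bond to be clearly lengthened but still intact.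

That is the forecast. Now I go through the calculation, item by item.

I start with geometry. What does the new carbon-carbon contact look like? The optimised saddle point has a C1-C6 distance of 1.84 Å at the transition state, against a C1-C6 distance of 1.52 Å at the product end of the path. On this distance, the blind forecast of 2.15 Å for C1-C6 at the transition state came out 0.31 Å too long.

Next the bond that has to go. In the acid I find a C1-O5 distance of 1.35 Å at the reactant end of the path, and the saddle point shows a C1-O5 distance of 1.62 Å at the transition state. The forecast of 1.90 Å for C1-O5 came out 0.28 Å too long.

The third side of the ring is the oxygen's new contact. There C1-O5 at the transition state, 1.62 Å, is shorter than O5-C9, 1.99 Å. I check that this is a true saddle point: the structure carries a single imaginary frequency of 665i cm-1.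

Now, how high is it? I need a convention before I quote an energy: unless something else is named, an energy here is an electronic energy at ωB97M-V/def2-TZVP on geometries from B3LYP-D3(BJ)/def2-SVP in the gas phase, and a barrier is counted from the separated molecules. The climb comes out as a barrier of 55.2 kcal/mol in electronic energy above the separated molecules at ωB97M-V/def2-TZVP//B3LYP-D3(BJ)/def2-SVP in the gas phase. For the height, then, the blind forecast of 58.0 kcal/mol for the barrier in electronic energy above the separated molecules at ωB97M-V/def2-TZVP//B3LYP-D3(BJ)/def2-SVP in the gas phase came out 2.8 kcal/mol too high.

Last question: where on the path does the saddle point sit? Lengths alone do not tell me, I want bond orders. A word on what these mean: bond orders are Wiberg bond orders in the IAO basis and charges are IAO charges, at B3LYP-D3(BJ)/def2-SVP. I take the bonds one at a time. For the carbon-carbon bond, C1-C6 has covered 56% of the way to its product bond order at the transition state. For the oxygen's new bond, O5-C9 has covered 34% of the way to its product bond order. For the bond that opens, C1-O5 has covered 42% of the way to its product bond order. By this measure, the guess that breaking the old carbon-oxygen bond would run ahead of forming the new carbon-carbon bond does not hold. Over the set, the three forming and breaking bonds have made 44% of their change in bond order on average. As to the position, the blind forecast that the transition state would be central holds: the saddle point is central.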